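`C[BH-:4](C)[N+:1](Cc1ccccc1)=[CH2:9]`

Take the boron atom, B4: you find two methyl groups and one hydrogen, H4, on it, and a bond to N1. N1 carries a benzyl group and a double bond to C9, a methylene end. B4 bears the formal negative charge and N1 the formal positive one. The reaction as drawn is `C[BH-:4](C)[N+:1](Cc1ccccc1)=[CH2:9]>>C[B:4](C)[N:1](Cc1ccccc1)[CH3:9]`. As drawn, from left to right, this step is a hydride shift from boron to carbon in the Lewis adduct of a borane and an imine. The step starts from the Lewis adduct of the borane and the imine, and the B-N bond stays; the saddle point and the path are computed here for that adduct alone, in the gas phase. Which bonds change, then? The B4-H4 bond breaks and the H4-C9 bond forms. What happens to the double bond? C9-N1 drops to a single bond. And what is new in the product? C9 now bears the former H4 beside its two other hydrogens, making a methyl group on N1, and B4 and N1 carry no formal charge. Both barriers are electronic energies in the gas phase, counted from the reactant at its lowest located minimum, on geometries from B3LYP-D3(BJ)/def2-SVP. -0.6 kcal/mol: by so much this step's barrier moves from B3LYP-D3(BJ)/def2-SVP, 28.5 kcal/mol, to ωB97M-V/def2-TZVP, 27.9 kcal/mol. In its class the 108 steps computed alike have a median move of -0.6 kcal/mol; between -1.8 kcal/mol and +0.3 kcal/mol fall eight of ten moves: this step lies inside that span. The allowance is larger than the size of the class's median move, -0.6 kcal/mol, and carries more weight; the barrier at ωB97M-V/def2-TZVP of a next step computed alike is estimated by its barrier at B3LYP-D3(BJ)/def2-SVP with the class's median added, give or take 1.2 kcal/mol: no fewer than eight of ten counted steps lay within the allowance. Before anything is added, this step's two barriers stand 0.6 kcal/mol apart; adding the median gives 27.9 kcal/mol and leaves 0.0 kcal/mol: within the allowance. This step belongs to the 108 steps counted.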